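I begin with the drawing: `C/[CH:7]=[CH:1]/[CH+][C:4](c1ccccc1)=[CH2:6]>>C[C@@H:7]1[CH2:6][C+:4](c2ccccc2)C=[CH:1]1`. I go through the labelled atoms one at a time. C4 carries the phenyl group. C6 is a methylene end, double-bonded to C4. C7 carries the methyl group and is double-bonded to C1. Between C1 and C4 stands one unlabelled carbon, and the formal positive charge is on it. On the right, the formal charge stands on C4. C7 is joined to C6, so a ring closes. The new bond is C6-C7. C1-C7 drops to a single bond. C6-C4 drops to a single bond. The bond between C1 and the unlabelled carbon beside it rises to a double bond. The product has a ring of five carbons, with the phenyl group and the methyl group both on it.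

The step drawn here, read from left to right, is a 4 pi electrocyclic ring closure of a pentadienyl cation.

Now I set my questions. How high is the barrier? From where do I count it? How far does the number move with the level?

Energies are given in electronic energy at ωB97M-V/def2-TZVP//B3LYP-D3(BJ)/def2-SVP in the gas phase, unless something else is named, and a barrier is counted from the reactant at its lowest located minimum. For this closure, the calculation gives a barrier in electronic energy above the reactant at its lowest located minimum at ωB97M-V/def2-TZVP//B3LYP-D3(BJ)/def2-SVP in the gas phase that comes to 7.4 kcal/mol.

Next, the starting point. The left side is one molecule, and the path has a minimum of its own at the reactant end. I take that minimum as my start, and I now have a barrier in electronic energy above the minimum at the reactant end of the path at ωB97M-V/def2-TZVP//B3LYP-D3(BJ)/def2-SVP in the gas phase that comes to 1.8 kcal/mol.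

Then the level. I line up the same saddle point across the methods. Keeping the structures of the saddle point and of the minima on both sides as B3LYP-D3(BJ)/def2-SVP gave them, the barrier in electronic energy above the reactant at its lowest located minimum in the gas phase is 7.7 kcal/mol at B3LYP-D3(BJ)/def2-SVP, 6.6 kcal/mol at PBE0-D3(BJ)/def2-TZVP, 8.2 kcal/mol at ωB97X-D/def2-SVP, 8.4 kcal/mol at ωB97X-D/def2-TZVP and 7.4 kcal/mol at ωB97M-V/def2-TZVP.

I take the shifts one at a time, each against the level of the geometry. Going from B3LYP-D3(BJ)/def2-SVP to PBE0-D3(BJ)/def2-TZVP//B3LYP-D3(BJ)/def2-SVP, in electronic energy in the gas phase, lowers the barrier, counted from the reactant at its lowest located minimum, by 1.1 kcal/mol. On to the next one. Going from B3LYP-D3(BJ)/def2-SVP to ωB97X-D/def2-SVP//B3LYP-D3(BJ)/def2-SVP, in electronic energy in the gas phase, moves the barrier, counted from the reactant at its lowest located minimum, by 0.5 kcal/mol, which counts as about the same. One shift remains. Going from B3LYP-D3(BJ)/def2-SVP to ωB97X-D/def2-TZVP//B3LYP-D3(BJ)/def2-SVP, in electronic energy in the gas phase, moves the barrier, counted from the reactant at its lowest located minimum, by 0.7 kcal/mol, which counts as about the same.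

Where does the step lead? It leads to the ring, with the charge on C4. The closure has a reaction energy of -32.2 kcal/mol in electronic energy between the minima at the two ends of the path at B3LYP-D3(BJ)/def2-SVP in the gas phase. It also has a reaction energy of -34.5 kcal/mol in electronic energy between the minima at the two ends of the path at ωB97M-V/def2-TZVP//B3LYP-D3(BJ)/def2-SVP in the gas phase.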